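`C[N+:9]([B-:7](F)(F)[CH2:1][C:3](c1ccccc1Cl)=[CH2:4])=[CH2:8]`

Two fluorine atoms sit on B7, a methyl group sits on N9, and an ortho-chlorophenyl group sits on C3 in this step: `C[N+:9]([B-:7](F)(F)[CH2:1][C:3](c1ccccc1Cl)=[CH2:4])=[CH2:8]>>C[N:9]([B:7](F)F)[CH2:8][CH2:4][C:3](c1ccccc1Cl)=[CH2:1]`.

As drawn, from left to right, this step is a transfer of the allyl group from boron to the imine carbon within the adduct of an allylborane with an imine, over a ring of six, giving an aminoborane.

What is the molecule on the left? The reactant `[CH2:4]=[C:3]([CH2:1][B-:7](F)(F)[N+:9](=[CH2:8])C)c1ccccc1Cl` is a single molecule in which boron and nitrogen are directly bonded. B7 bears a formal negative charge and N9 a formal positive charge. N9 is doubly bonded to C8, a methylene end, and this is the imine carbon. B7 holds the allyl group through C1, and the double bond of that group joins C3 to C4, a second methylene end.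

What stands on the right? The product `[CH2:1]=[C:3]([CH2:4][CH2:8][N:9](C)[B:7](F)F)c1ccccc1Cl` is again a single molecule, the aminoborane, and none of its atoms bears a formal charge. The boron atom B7 stays bonded to N9 in the drawing of both sides.

Which sigma framework bonds are new, and which are gone? C4-C8 forms, a new carbon-carbon bond between the methylene end of the allyl group and the imine carbon. C1-B7 breaks, and the allyl group is parted from boron.

What happens to the two double bonds of the reactant? C4-C3 drops to a single bond, and C3-C1 rises to a double bond, which leaves C1 as the methylene end of the product. N9-C8 drops to a single bond.

For both reaction energies the reactant side's energy is taken off the product side's: a difference between the reactant and the product, each at its lowest located minimum; the level is B3LYP-D3(BJ)/def2-SVP in the gas phase, for geometries and harmonic frequencies too; the class is one in which one molecule becomes another.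

The electronic reaction energy of this step, -24.7 kcal/mol, becomes -22.9 kcal/mol with zero-point energy: the correction amounts to +1.8 kcal/mol.

Every vibration keeps some energy even at absolute zero, its zero-point energy, and the correction is the change of that energy; no molecule is gained or lost here, so the correction reflects stiffer or softer vibrations, not more or fewer of them.

Across all classes, over 17,607 computed steps in which one molecule becomes another (none larger than 26 non-hydrogen atoms), the corrections have 0.0 kcal/mol as their median, and four in five of them lie from -0.9 kcal/mol to +1.9 kcal/mol; so the rule by the count of molecules reads, for a step of no known class: its electronic reaction energy unchanged, with 1.9 kcal/mol as the margin.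

Within the class, over 192 counted steps, the correction has its median at +1.8 kcal/mol; +1.5 kcal/mol to +2.1 kcal/mol holds four of five; this step lies inside that range.

On a further step of the class the estimate of the reaction energy with zero-point energy is its electronic reaction energy plus 1.8 kcal/mol, with a margin of 0.3 kcal/mol, and at least four in five of the counted corrections lie that near the median; it is the correction's spread that the margin measures: how accurate the reaction energy is at this level is another matter.

Here the rule by the count of molecules leaves -24.7 kcal/mol as it stands, and the calculation gives -22.9 kcal/mol: a gap of 1.8 kcal/mol, inside that rule's margin of 1.9 kcal/mol.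

With the class's median, -24.7 kcal/mol plus 1.8 kcal/mol, the estimate for this step, -22.9 kcal/mol, meets the computed value to the tenth; the nearer estimate is the class's.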